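Question: for the hydrogen shift `C[C:7](C(=O)N[CH:9](N)[OH:5])=[O:3]>>C[CH:7](C(=O)N[C:9](N)=[O:5])[OH:3]`, describe the step from its structures and state how high the barrier comes out at each level applied to it.

Answer. In `C[C:7](C(=O)N[CH:9](N)[OH:5])=[O:3]` the carbon C7 is a ketone carbon. It bears a methyl group, the doubly bonded oxygen O3 and the amide carbonyl carbon. The nitrogen of that amide is joined to C9. C9 carries four different things: this nitrogen, an amino group, the hydrogen H9 and the hydroxyl oxygen O5, which in turn holds H5. The product `C[CH:7](C(=O)N[C:9](N)=[O:5])[OH:3]` has both hydrogens at the other end of the molecule. H9 leaves C9 and goes to C7: C9-H9 breaks and C7-H9 forms. H5 leaves O5 and goes to O3: O5-H5 breaks and O3-H5 forms. Of the two carbon-oxygen bonds, C7-O3 drops to a single bond, and C9-O5 rises to a double bond. The ketone thus ends as a secondary alcohol, and the carbon between the two nitrogens ends as a carbonyl carbon. At the saddle point the reacting atoms form a ring of six atoms: C7, H9, C9, O5, H5 and O3.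

The saddle point and the minima on both sides of it were optimised at B3LYP-D3(BJ)/def2-SVP in the gas phase; the remaining levels are single points on these geometries. Two questions are open. How high is the barrier at the level of the geometries? What do the other levels give for the same saddle point?

On the convention, what follows is electronic energy at B3LYP-D3(BJ)/def2-SVP in the gas phase wherever nothing else is named, with each barrier counted from the minimum at the reactant end of the path. For the double hydrogen transfer, on the geometries optimised at B3LYP-D3(BJ)/def2-SVP, the saddle point's and those of the minima on both sides, the barrier in electronic energy above the minimum at the reactant end of the path in the gas phase comes to 33.1 kcal/mol at B3LYP-D3(BJ)/def2-SVP, 33.8 kcal/mol at B3LYP/def2-SVP and 39.3 kcal/mol at M06-2X/def2-TZVP. The reaction itself has a reaction energy of -22.1 kcal/mol in electronic energy between the minima at the two ends of the path at B3LYP-D3(BJ)/def2-SVP in the gas phase.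

The level that keeps the basis set comes next. Here in electronic energy in the gas phase, the change from B3LYP-D3(BJ)/def2-SVP to B3LYP/def2-SVP//B3LYP-D3(BJ)/def2-SVP moves the barrier, counted from the minimum at the reactant end of the path, by 0.7 kcal/mol, which counts as about the same. Between the two end points this level has a reaction energy of -21.9 kcal/mol in electronic energy between the minima at the two ends of the path at B3LYP/def2-SVP//B3LYP-D3(BJ)/def2-SVP in the gas phase.

The remaining level has another functional and another basis set. Its single points yield a reaction energy of -21.0 kcal/mol in electronic energy between the minima at the two ends of the path at M06-2X/def2-TZVP//B3LYP-D3(BJ)/def2-SVP in the gas phase. As for the saddle point, in electronic energy in the gas phase, the change from B3LYP-D3(BJ)/def2-SVP to M06-2X/def2-TZVP//B3LYP-D3(BJ)/def2-SVP raises the barrier, counted from the minimum at the reactant end of the path, by 6.2 kcal/mol.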